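In `[H]/N=[CH:4]/[NH:6]/[C:8](N)=[C:9](\C)N>>[H]/N=[CH:4]/[C@:9](C)(N)/[C:8](N)=[N:6]/[H]`, C9-C4 forms. N6-C4 breaks. The steps of its class are taken from two public data sets and computed anew: those in which the same pattern of bonds between the same elements forms, breaks and changes in order.

The reactant is an open chain with no ring. At one end, a nitrogen carrying one hydrogen is double-bonded to C4. C4 carries one hydrogen of its own and is joined by a single bond to N6. N6 also carries one hydrogen and links the chain to C8. C8 and C9 share a carbon-carbon double bond. C8 bears an amino group, and C9 bears an amino group and a methyl group. The reactant therefore holds a formamidine unit, attached through N6 to an alkene with an amino group on each of its two carbons.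

In this step, C4 travels with its hydrogen and its imine nitrogen from N6 to C9. Nothing leaves or joins, so reactant and product are isomers. N6-C8 rises to a double bond. C8-C9 drops to a single bond. None of the bonds to the methyl group or to the two amino groups changes, and the hydrogen on N6 stays there. At the saddle point, the reacting atoms C4, N6, C8 and C9 form a ring of four atoms.

The product has a new carbon-carbon bond at C9, which now bears four different groups: methyl, amino, C4 and C8. It is drawn as one of the two mirror forms. C8 and N6 now form an amidine unit, with the amino group still on C8.

Both barriers are electronic energies in the gas phase, counted from the minimum at the reactant end of the path, on geometries from B3LYP-D3(BJ)/def2-SVP. Between M06-2X/def2-TZVP and ωB97M-V/def2-TZVP this step's barrier moves by -2.3 kcal/mol: from 55.8 kcal/mol to 53.5 kcal/mol. Eight of ten of the 196 steps of its class computed alike show a move between -2.2 kcal/mol and 0.0 kcal/mol, with a median of -1.6 kcal/mol: this step lies under the lower end of that span. Add the class's median to a barrier at M06-2X/def2-TZVP: in eight of ten or more of these steps the sum lay within 1.6 kcal/mol of the barrier at ωB97M-V/def2-TZVP; on a next step of the class allow for as much. This step's own sum, 54.2 kcal/mol, misses its barrier at ωB97M-V/def2-TZVP by 0.7 kcal/mol: within the allowance; the allowance is the longer of the span's two sides, so a step beyond the span's nearer end can still lie within the allowance; taken as it is, the barrier at M06-2X/def2-TZVP misses that at ωB97M-V/def2-TZVP by 2.3 kcal/mol; this step is itself among the 196 steps counted.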